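Let us put the step on the board and read it from the left: `CC[C:8](C)=[N+:7]=[N-:4].COC(=O)OC[C:6]#[CH:2]>>CC[C@@:8]1(C)[N:7]=[N:4][CH:2]=[C:6]1COC(=O)OC`. The forecaster thought of the diazo unit as the dipole, with N4 and C8 as its two ends. The step drawn here, read from left to right, is a 1,3-dipolar cycloaddition of a diazo compound to an alkyne. Partner A is `CC[C:8](C)=[N+:7]=[N-:4]`, which bears N4, N7 and C8, and partner B is `[CH:2]#[C:6]COC(=O)OC`, which bears C2 and C6.

Before anyone reasons further, we read off what is drawn. C8 carries a methyl group and an ethyl group and is doubly bonded to N7, and N7 is doubly bonded to the terminal nitrogen N4. N7 bears the formal plus charge and N4 the formal minus charge. In the alkyne, C2 is the terminal carbon with its hydrogen, and C6 carries a methylene group that leads through an oxygen to the carbonate. Two bonds form, C8-C6 and N4-C2. C8-N7 drops to a single bond, and C6-C2 goes from triple as drawn to double as drawn. The product as drawn holds a ring of five atoms.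

We write the forecaster's line of thought on the left of the board before we look at any number. The forecaster reasoned that the two alkyl groups on C8 would raise the filled orbital of the dipole and make it nucleophilic. It reasoned that a carbonate one methylene away from C6 would withdraw only weakly by induction. It pictured the alkyne as neither a good acceptor nor a good donor. With a nucleophilic dipole, one would expect a short C8-C6 distance. The forecaster argued that a disubstituted C8 attacking the substituted C6 would push that distance back out. N4 should close in more freely on the unsubstituted terminal carbon C2. The forecaster concluded that the two forming bonds would be of similar length, with C8-C6 marginally the longer. The forecaster expected a central transition state. The forecaster reasoned that a sluggish alkyne would be offset in the barrier by the electron-rich diazo compound and by the strong drive toward the ring.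

Now the right side of the board, where the calculation goes. At the saddle point the reacting atoms form a ring of five atoms. The path runs in one stage. Let us take the two new contacts one at a time. The optimised structure places C8-C6 at 2.33 Å at the transition state. The forecast of 2.35 Å for C8-C6 came out 0.02 Å too long, which counts as a hit. Across the ring, the saddle point has N4-C2 at 2.28 Å. The forecast of 2.28 Å for N4-C2 came out exactly right, which counts as a hit. For scale, we write beside them C8-C6 at 1.51 Å at the product end of the path and N4-C2 at 1.43 Å.

How far have the bonds come? By bond order is meant the Wiberg bond order in the IAO basis, by charge the IAO charge, at B3LYP-D3(BJ)/def2-SVP. The new contacts carry a C8-C6 bond order of 0.26 at the transition state and an N4-C2 bond order of 0.26. The bonds present in the partners from the start carry a C8-N7 bond order of 1.30, a C6-C2 bond order of 2.57 and an N7-N4 bond order of 2.27. C8-C6 stands at 26% of its change in bond order, and N4-C2 stands at 23% of its change in bond order. C8-C6 and N4-C2 are about equally far along at the transition state. The two forming bonds have made 25% of their change in bond order on average at the transition state. The blind forecast that the transition state would be central does not hold: this is an early transition state.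

Next we look at where the charge sits, atom by atom, with the reactant end beside the saddle point. The carbon of the diazo unit goes from a charge of -0.07 e on C8 at the reactant end of the path to a charge of 0.02 e on C8 at the transition state. The terminal nitrogen goes from a charge of -0.20 e on N4 at the reactant end of the path to a charge of -0.10 e on N4 at the transition state. On the alkyne, the substituted carbon pairs a charge of -0.05 e on C6 at the reactant end of the path with a charge of -0.10 e on C6 at the transition state. The terminal carbon pairs a charge of -0.19 e on C2 at the reactant end of the path with a charge of -0.23 e on C2 at the transition state. Turning to the frontier orbitals, the gap from the HOMO of partner B to the LUMO of partner A at B3LYP-D3(BJ)/def2-SVP, 6.7 eV, is larger than the gap from the HOMO of partner A to the LUMO of partner B at B3LYP-D3(BJ)/def2-SVP, 5.6 eV.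

That leaves the energies. Unless something else is named, an energy here is an electronic energy at ωB97M-V/def2-TZVP on geometries from B3LYP-D3(BJ)/def2-SVP in the gas phase and a barrier is counted from the complex of the two partners. Over the whole path, the calculation gives a -58.2 kcal/mol reaction energy between the minima at the two ends of the path, in electronic energy at ωB97M-V/def2-TZVP//B3LYP-D3(BJ)/def2-SVP in the gas phase. What remains on the board is the height of the climb. With the saddle point and the minima on both sides kept as optimised at B3LYP-D3(BJ)/def2-SVP, the barrier in electronic energy above the complex of the two partners in the gas phase comes to 13.1 kcal/mol at B3LYP-D3(BJ)/def2-SVP, 12.0 kcal/mol at B3LYP-D3(BJ)/6-31G(d), 12.1 kcal/mol at PBE0-D3(BJ)/def2-SVP, 16.4 kcal/mol at ωB97X-D/def2-TZVP and 14.6 kcal/mol at ωB97M-V/def2-TZVP. The blind forecast of 20.0 kcal/mol for the barrier in electronic energy above the complex of the two partners at ωB97M-V/def2-TZVP//B3LYP-D3(BJ)/def2-SVP in the gas phase came out 5.4 kcal/mol too high.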